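Start with what the drawings give. The two dienes, `[CH2:9]=[CH:5][C:6](=[CH2:7])C` in the methyl member and `[CH2:9]=[CH:5][C:6](=[CH2:7])Cl` in the chloro member, differ in one group, the one on C6, and both meet the same partner, `[CH2:3]=[C:2]1CC(=O)OC1=O`. That partner is a five-membered anhydride ring with a double bond running out of it: C2 is the ring carbon and C3 is the bare methylene end. Two bonds form. C9-C3 joins one end of the diene to that methylene end, and C7-C2 joins the other end of the diene to the ring carbon. A new ring of six atoms closes, with C2 shared between it and the anhydride ring. In the drawn product C5-C6 rises to a double bond, while C9-C5, C6-C7 and C3-C2 drop to single bonds. C6 itself forms no new bond; it sits next to C7, which forms C7-C2.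

From the structures one would expect the methyl group to donate electrons to the diene, raise its occupied frontier orbital and strengthen the interaction with the empty orbital of the anhydride. The forecaster reasoned that the chloro group would be a weaker net donor, since its inductive pull should lower that orbital and make the diene ends less nucleophilic. The forecaster expected the methyl member to have the lower barrier, and it guessed a figure for the gap.

The level is ωB97M-V/def2-TZVP//B3LYP-D3(BJ)/def2-SVP in the gas phase and the energies are given in electronic energy, unless something else is named; a barrier is counted from the separated molecules. As to the order of the two members, the blind forecast that the methyl member would have the lower barrier holds: the barrier in electronic energy above the separated molecules at ωB97M-V/def2-TZVP//B3LYP-D3(BJ)/def2-SVP in the gas phase for the methyl member, 16.2 kcal/mol, is lower than that for the chloro member, 18.1 kcal/mol. The blind forecast of 1.5 kcal/mol for the gap by which the methyl member would lie below the other, both barriers taken in electronic energy above the separated molecules at ωB97M-V/def2-TZVP//B3LYP-D3(BJ)/def2-SVP in the gas phase, came out 0.4 kcal/mol too small, which counts as a hit. Set side by side in the calculation, the barrier in electronic energy above the separated molecules at ωB97M-V/def2-TZVP//B3LYP-D3(BJ)/def2-SVP in the gas phase of the chloro member lies 1.9 kcal/mol above that of the methyl member.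

In the endo transition state of each member the reacting atoms form a ring of six. The group on C6 stands next to C7, and the question is what happens at C7-C2 and at C9-C3, at the other end of the diene. Charges are IAO charges and bond orders are Wiberg bond orders in the IAO basis, at B3LYP-D3(BJ)/def2-SVP. The two members are about the same in the share of its change in bond order that C9-C3 has made, the share of its change in bond order that C7-C2 has made, the charge on C9, the charge on C7, the charge on C3 and the charge on C2, all at the transition state. Taken one member at a time, at the transition state of the methyl member, C9-C3 is further along than C7-C2, and at the transition state of the chloro member, C7-C2 is less advanced than C9-C3. The transition state is early in both members.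

The step ends at the closed rings, `CC1=CCC[C@@]2(CC(=O)OC2=O)C1` and `O=C1C[C@]2(CCC=C(Cl)C2)C(=O)O1`. The reaction energy in electronic energy between the separate, relaxed molecules of the two sides at ωB97M-V/def2-TZVP//B3LYP-D3(BJ)/def2-SVP in the gas phase for the methyl member, -48.5 kcal/mol, and that for the chloro member, -48.3 kcal/mol, are about the same. The geometries have their own barriers too: the barrier in electronic energy above the separated molecules at B3LYP-D3(BJ)/def2-SVP in the gas phase for the methyl member, 8.5 kcal/mol, is lower than that for the chloro member, 11.1 kcal/mol.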